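Notes to self on `C[CH-:2]/[O+]=[C:3](/O)[CH3:7]>>C[CH2:2]O[C:3](O)=[CH2:7]`. Start with what sits where in `C[CH-:2]/[O+]=[C:3](/O)[CH3:7]`. C2 is a carbon with a formal negative charge; it carries a methyl group and one hydrogen, and it is bonded to the positively charged oxygen. That oxygen is drawn with a double bond to C3. C3 also carries a hydroxyl group and the methyl carbon C7, and H7 is one of the hydrogens on C7. So the charged carbon and the methyl group that holds H7 are separated by the oxygen and C3.

Now the product, `C[CH2:2]O[C:3](O)=[CH2:7]`. H7 has moved across. C2-H7 forms, and C7-H7 breaks, in the same step. C2 ends as the methylene carbon of an ethyl group on a neutral oxygen, and both formal charges are gone. C3-C7 rises to a double bond as drawn, leaving C7 as a terminal methylene end, and the double bond between that oxygen and C3 drops to a single bond, while the hydroxyl group stays on C3.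

What is open: how high is the barrier for this hydrogen transfer, what does the reaction energy come to, and how do these numbers depend on the level used for the energy?

Convention before any energy: the level is B3LYP-D3(BJ)/def2-SVP in the gas phase and the energies are given in electronic energy, unless something else is named; a barrier is counted from the minimum at the reactant end of the path. The saddle point and the minima on both sides were optimised at that level, and the other two levels are single points on those structures.

Barriers, all three side by side: keeping the structures of the saddle point and of the minima on both sides as B3LYP-D3(BJ)/def2-SVP gave them, the barrier in electronic energy above the minimum at the reactant end of the path in the gas phase is 5.4 kcal/mol at B3LYP-D3(BJ)/def2-SVP, 5.8 kcal/mol at B3LYP/def2-SVP and 2.2 kcal/mol at ωB97M-V/def2-TZVP.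

Reaction energies next, in the same order of levels. For the geometry's own level the calculation finds a reaction energy in electronic energy between the minima at the two ends of the path at B3LYP-D3(BJ)/def2-SVP in the gas phase that comes to -50.4 kcal/mol. With the dispersion term left out there is a reaction energy in electronic energy between the minima at the two ends of the path at B3LYP/def2-SVP//B3LYP-D3(BJ)/def2-SVP in the gas phase that comes to -50.2 kcal/mol. The third level returns a reaction energy in electronic energy between the minima at the two ends of the path at ωB97M-V/def2-TZVP//B3LYP-D3(BJ)/def2-SVP in the gas phase that comes to -58.8 kcal/mol.

Now the shifts of the barrier against the geometry's own level. On the dispersion term: at B3LYP-D3(BJ)/def2-SVP, in electronic energy, the D3(BJ) dispersion term moves the barrier, counted from the minimum at the reactant end of the path, by 0.4 kcal/mol, which counts as about the same. On the third level: in electronic energy in the gas phase, the change from B3LYP-D3(BJ)/def2-SVP to ωB97M-V/def2-TZVP//B3LYP-D3(BJ)/def2-SVP lowers the barrier, counted from the minimum at the reactant end of the path, by 3.2 kcal/mol.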